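Question: in `CCOC1=[CH:2][C@:9]2(C)[N:10]=[N:7][C@H:4]1[N:5]=[N:3]2>>CCOc1[cH:4][n:7][n:10][c:9](C)[cH:2]1.[N:5]#[N:3]`, which bonds between the labelled atoms change, and how large is the barrier of this step?

C9-N3 and N5-C4 have to break, and the drawing holds no bond that forms. As drawn, from left to right, this step is a retro-Diels-Alder loss of dinitrogen from the bicyclic adduct of an azine and an alkyne.

The reactant `CCOC1=[CH:2][C@:9]2(C)[N:10]=[N:7][C@H:4]1[N:5]=[N:3]2` is a bicycle with C9 and C4 as its bridgehead atoms. Three bridges of two atoms each join them: N3 and N5, doubly bonded to each other; N10 and N7, also doubly bonded; and C2 with the ring carbon that carries the ethoxy group, a carbon-carbon double bond. C9 is bonded to N3, N10, C2 and a methyl group. C4 is bonded to N5, N7, the ethoxy-bearing carbon and a hydrogen. C2 carries a hydrogen.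

The N3-N5 bridge departs as `[N:5]#[N:3]`, and N3-N5 becomes a triple bond. What remains is `CCOc1[cH:4][n:7][n:10][c:9](C)[cH:2]1`, a single six-membered ring in which N7 and N10 stand side by side. In this ring C9-N10, C9-C2 and C4-N7 gain double-bond character, and N7-N10 drops toward a single bond. C9 now bears the methyl group and C4 its hydrogen, each with two ring neighbours.

One level throughout, B3LYP-D3(BJ)/def2-SVP, geometries and harmonic frequencies included; 298.15 K, an ideal gas at 1 atm; in this class one molecule passes through the saddle point; each barrier is taken from the reactant at its lowest located minimum. To the electronic barrier are added the changes in zero-point energy and thermal enthalpy and the entropy term, which is minus the temperature times the change in entropy. -0.6 kcal/mol: that is the correction of this step, whose barrier is 2.0 kcal/mol in electronic energy and 1.4 kcal/mol in free energy. 53 of this class's steps give a median correction of -0.8 kcal/mol; their middle four fifths span -1.0 kcal/mol to -0.7 kcal/mol; the step told here lies over that range. A margin of 0.2 kcal/mol around the electronic barrier less 0.8 kcal/mol took in at least four in five of these steps: keep it for a further step. For this step the median correction gives 1.2 kcal/mol, the computed barrier 1.4 kcal/mol: a gap of 0.2 kcal/mol, inside the margin; the margin is the longer of that range's two sides from the median, so a step beyond the end nearer the median can still lie inside it.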